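What could the forecaster see, and what could it not? It had the drawn structures and the bonds that change, and it had no number of the calculation. The step on the page is `O=C1CC[N+:8](=[CH2:9])[N-:4]1.C[C:7]#[C:5]C1OCCO1>>C[C:7]1=[C:5](C2OCCO2)[CH2:9][N:8]2CCC(=O)[N:4]21`. The step drawn here, read from left to right, is a 1,3-dipolar cycloaddition of an azomethine imine to an alkyne. Partner A is `[CH2:9]=[N+:8]1CCC(=O)[N-:4]1`, which bears N4, N8 and C9, and partner B is `C[C:7]#[C:5]C1OCCO1`, which bears C5 and C7.

What can be read off these drawings? In partner A the methylene carbon C9 is double-bonded to N8, which carries the formal positive charge. Its neighbour N4 carries the formal negative charge and is bonded to the ring carbonyl carbon. In partner B the alkyne carbon C7 bears a methyl group and C5 bears the dioxolane ring. Two bonds form, C9-C5 and N4-C7.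

What can anyone say about the barrier from that alone? The forecaster reasoned that the alkyne would be essentially unactivated. It thought that the methyl group would be a weak donor and the acetal group only a mild acceptor by induction. The forecaster reasoned that neither frontier-orbital pairing would be strongly favoured. The forecaster thought that carbonyl conjugation on N4 would temper the dipole further. These points were expected to fix its figure for the barrier.

And the two new contacts? The forecaster expected C9 to engage C5 somewhat ahead of N4, because it thought, probably mistakenly, that the acetal group should make C5 the slightly more electron-poor alkyne carbon, when that is more likely to be C7. It reasoned that the N4-C7 contact would be the longer and softer one at the transition state. The forecaster concluded that a strongly exothermic ring closure and that barrier would leave the transition state central on the path.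

Each of these claims needs a number. Is there a proper saddle point to measure at all? The optimised transition state has a single imaginary frequency of 330i cm-1.

How long is the carbon-carbon contact there? The calculation has C9-C5 at 1.52 Å at the product end of the path and C9-C5 at 2.12 Å at the transition state. The forecast of 2.20 Å for C9-C5 proved 0.08 Å too long, which counts as a hit.

What about the nitrogen end? The computed structures give N4-C7 at 1.40 Å at the product end of the path and N4-C7 at 2.39 Å at the transition state. The forecast of 2.35 Å for N4-C7 proved 0.04 Å too short, which counts as a hit.

Energies come next, and their terms have to be fixed beforehand: the level is ωB97M-V/def2-TZVP//B3LYP-D3(BJ)/def2-SVP in the gas phase, the energies are given in electronic energy and a barrier is counted from the complex of the two partners, unless something else is named. What does the whole step deliver? The two ends of the path are separated by a reaction energy of -51.4 kcal/mol between the minima at the two ends of the path, in electronic energy at ωB97M-V/def2-TZVP//B3LYP-D3(BJ)/def2-SVP in the gas phase.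

How high is the climb on the way there? The partners have to pass a 17.1 kcal/mol barrier above the complex of the two partners, in electronic energy at ωB97M-V/def2-TZVP//B3LYP-D3(BJ)/def2-SVP in the gas phase. The blind forecast of 19.0 kcal/mol for the barrier in electronic energy above the complex of the two partners at ωB97M-V/def2-TZVP//B3LYP-D3(BJ)/def2-SVP in the gas phase proved 1.9 kcal/mol too high, which counts as a hit.

That leaves the position of the saddle point on the path, and distances alone cannot answer it. What measure serves? Here by bond order is meant the Wiberg bond order in the IAO basis, by charge the IAO charge, at B3LYP-D3(BJ)/def2-SVP. The forming bonds stand at a C9-C5 bond order of 0.36 at the transition state and an N4-C7 bond order of 0.21.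

What of C9-N8 and C5-C7 at that point? The computed structure carries a C9-N8 bond order of 1.39 and a C5-C7 bond order of 2.42.

How far is that along the whole change? C9-C5 has made 35% of its change in bond order, and N4-C7 has made 20% of its change in bond order. The two forming bonds have made 28% of their change in bond order on average. The blind forecast that the transition state would be central does not hold: this is an early transition state.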